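The bonds to be made can be read from `C[C:5]([CH:3]=[CH2:9])=[CH2:7].COC(=O)[C:6](F)=[CH2:1]>>COC(=O)[C@@:6]1(F)[CH2:7][C:5](C)=[CH:3][CH2:9][CH2:1]1`: they are C9-C1 and C7-C6. No bond between two atoms is drawn as lost. Four bonds of the diene and the partner change in another way: C9-C3 and C5-C7 each drops to a single bond, and so does C1-C6, while C3-C5 rises to a double bond. The diene `[CH2:9]=[CH:3][C:5](=[CH2:7])C` carries its methyl group on C5, and the partner `[CH2:1]=[C:6](F)C(=O)OC` carries fluorine and the ester group on C6. The product `COC(=O)[C@:6]1(F)[CH2:1][CH2:9][CH:3]=[C:5](C)[CH2:7]1` has a six-membered ring, in which C3 and C5 share the double bond and C6 holds both the fluorine and the ester group. As drawn, from left to right, this step is a Diels-Alder reaction.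

The saddle point and the minima on both sides were optimised at B3LYP-D3(BJ)/def2-SVP. At that saddle point the reacting atoms form a ring of six atoms, and the transition state is exo, with the ester carbonyl group s-cis to the reacting C1-C6 double bond. Every other level named below is a single point on those geometries. Three questions stay open. How far does each of those levels shift the barrier? How high is the barrier at each level? What reaction energy does each level give? The level is B3LYP-D3(BJ)/def2-SVP in the gas phase, the energies are given in electronic energy and a barrier is counted from the separated molecules, unless something else is named.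

The shifts come first, and the opening single point is a level of its own. For this one, with B3LYP-D3(BJ)/def2-SVP as the reference, B3LYP/6-31G(d)//B3LYP-D3(BJ)/def2-SVP gives a barrier, counted from the separated molecules, that is 8.8 kcal/mol higher, in electronic energy in the gas phase. The next two single points share a functional and differ in basis set. On the first of the pair, with B3LYP-D3(BJ)/def2-SVP as the reference, PBE0-D3(BJ)/def2-SVP//B3LYP-D3(BJ)/def2-SVP gives a barrier, counted from the separated molecules, that is 1.6 kcal/mol lower, in electronic energy in the gas phase. On the second of the pair, with B3LYP-D3(BJ)/def2-SVP as the reference, PBE0-D3(BJ)/def2-TZVP//B3LYP-D3(BJ)/def2-SVP gives a barrier, counted from the separated molecules, that is 1.2 kcal/mol higher, in electronic energy in the gas phase. The remaining two single points differ in functional and in basis set. The first of these brings a further shift: with B3LYP-D3(BJ)/def2-SVP as the reference, ωB97M-V/def2-TZVP//B3LYP-D3(BJ)/def2-SVP gives a barrier, counted from the separated molecules, that is 7.0 kcal/mol higher, in electronic energy in the gas phase. The last single point closes the series, and here with B3LYP-D3(BJ)/def2-SVP as the reference, ωB97X-D/def2-SVP//B3LYP-D3(BJ)/def2-SVP gives a barrier, counted from the separated molecules, that is 4.5 kcal/mol higher, in electronic energy in the gas phase.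

With the shifts told, the barriers themselves are the next question: how high does each one stand? Level after level on the same structures (the saddle point and the minima on both sides, from B3LYP-D3(BJ)/def2-SVP), the barrier in electronic energy above the separated molecules in the gas phase reads 12.5 kcal/mol at B3LYP-D3(BJ)/def2-SVP, 21.3 kcal/mol at B3LYP/6-31G(d), 10.9 kcal/mol at PBE0-D3(BJ)/def2-SVP, 13.7 kcal/mol at PBE0-D3(BJ)/def2-TZVP, 19.5 kcal/mol at ωB97M-V/def2-TZVP and 17.0 kcal/mol at ωB97X-D/def2-SVP.

Now the other end of the path, from the separated molecules to the product. The step has a -48.6 kcal/mol reaction energy between the separate, relaxed molecules of the two sides, in electronic energy at B3LYP-D3(BJ)/def2-SVP in the gas phase. In the same order of levels, the opening single point gives a -40.3 kcal/mol reaction energy between the separate, relaxed molecules of the two sides, in electronic energy at B3LYP/6-31G(d)//B3LYP-D3(BJ)/def2-SVP in the gas phase. The pair that shares a functional gives a -58.2 kcal/mol reaction energy between the separate, relaxed molecules of the two sides, in electronic energy at PBE0-D3(BJ)/def2-SVP//B3LYP-D3(BJ)/def2-SVP in the gas phase, and then a -51.6 kcal/mol reaction energy between the separate, relaxed molecules of the two sides, in electronic energy at PBE0-D3(BJ)/def2-TZVP//B3LYP-D3(BJ)/def2-SVP in the gas phase. The series ends with a -49.5 kcal/mol reaction energy between the separate, relaxed molecules of the two sides, in electronic energy at ωB97M-V/def2-TZVP//B3LYP-D3(BJ)/def2-SVP in the gas phase, and finally a -55.8 kcal/mol reaction energy between the separate, relaxed molecules of the two sides, in electronic energy at ωB97X-D/def2-SVP//B3LYP-D3(BJ)/def2-SVP in the gas phase.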